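Groups at the reacting atoms of `C[Se][C@H]1C[C@H:4]2[CH:8]=[CH:7][C@@H:3]1[C:1](=O)[O:9]2>>O=[C:1]=[O:9].C[Se][C@H]1C[CH:4]=[CH:8][CH:7]=[CH:3]1`, straight off the drawing: C3 carries a hydrogen and the carbonyl carbon C1, and its ring neighbour on the saturated bridge carries the methylselanyl group; C4 carries a hydrogen and the ring oxygen O9, and its neighbour on that bridge is a plain methylene. As drawn, from left to right, this step is a retro-Diels-Alder loss of carbon dioxide from the bicyclic adduct of a 2-pyrone and an alkene. Left side, one molecule: a bicyclic lactone whose bridgehead carbons C3 and C4 are linked by three two-atom bridges, namely the alkene C7-C8, the lactone unit C1-O9, and the pair of saturated carbons. Right side, two molecules. One is carbon dioxide, made of C1, O9 and the carbonyl oxygen. The other is a cyclohexadiene, a six-membered carbon ring of C3, C7, C8, C4, the methylene and the selenium-bearing carbon. Gone on the product side: C3-C1 breaks and C4-O9 breaks. New on the product side: C3-C7 rises to a double bond, C8-C4 rises to a double bond, and O9-C1 rises to a double bond. C7-C8 drops to a single bond. C3 and C4 are stereocentres as drawn on the left; on the right each is an alkene carbon, and the selenium-bearing carbon is the one stereocentre of the diene. Both levels are run on one set of geometries, from B3LYP-D3(BJ)/def2-SVP; the comparison is of electronic energies in the gas phase; a reaction energy is the difference between the separate, relaxed molecules of the two sides. This step's reaction energy reads -11.6 kcal/mol at B3LYP/def2-SVP and -7.0 kcal/mol at B3LYP-D3(BJ)/def2-SVP: a shift of +4.6 kcal/mol. For this class (384 counted steps), the shift has its median at +6.2 kcal/mol; +5.5 kcal/mol to +7.2 kcal/mol holds eight of ten; this step, one of those counted, lies under that span. For a further step in this class, add 6.2 kcal/mol to the value at B3LYP/def2-SVP, and the result estimates that step's reaction energy at B3LYP-D3(BJ)/def2-SVP, allowing 1.0 kcal/mol, as far as that span reaches from the median; the margin tells how well the one level can stand in for the other in this class, not how accurate either is. This step by the rule: -11.6 kcal/mol plus 6.2 kcal/mol comes to -5.4 kcal/mol; at B3LYP-D3(BJ)/def2-SVP the calculation gives -7.0 kcal/mol, a gap of 1.6 kcal/mol, outside the margin.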